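Reading the groups off the drawing: `C[C:3]1=[CH:7][C:2](=O)[C@@:6]1(C)c1cccnc1>>C/[C:3]([CH:7]=[C:2]=O)=[C:6](\C)c1cccnc1`. As drawn, from left to right, this step is an electrocyclic ring opening of a cyclobutenone to a vinylketene. On the reactant side the four-membered ring runs C2, C7, C3, C6. C2 is the carbonyl carbon, with its oxygen outside the ring. C7 carries one hydrogen and is double-bonded to C3, and C3 carries a methyl group. C6 is a stereocentre: it bears a methyl group and a pyridine ring, joined through the carbon meta to the ring nitrogen, and its other two bonds run to C2 and C3. On the product side there is no four-membered ring, just an open chain from C6 through C3 and C7 to C2, with the oxygen at its end. C2-C6 breaks, the one bond lost outright, and no atom pair is newly joined. C2-C7 rises to a double bond, giving C2 double bonds to both C7 and the oxygen. C3-C6 rises to a double bond, drawn with the two methyl groups cis across it. C7-C3 drops to a single bond. C6 has three neighbours in the product and is no stereocentre there. By reaction energy is meant the difference between the minima at the two ends of the path; the geometries come from B3LYP-D3(BJ)/def2-SVP and stay the same at both levels; all energies are electronic energies in the gas phase. This step's reaction energy reads -0.7 kcal/mol at M06-2X/def2-TZVP and 1.6 kcal/mol at ωB97M-V/def2-TZVP: the reaction energy shifts by +2.3 kcal/mol; so the reaction energy changes sign with the level. Over 127 counted steps of this class, the median shift is +2.6 kcal/mol and eight of ten fall between +2.1 kcal/mol and +3.4 kcal/mol; this step is among those counted and lies inside that span. For a further step of this class, the reaction energy at ωB97M-V/def2-TZVP is estimated as the one at M06-2X/def2-TZVP plus 2.6 kcal/mol, with a margin of 0.8 kcal/mol, as far as that span reaches from the median; such a margin covers the move from one level to the other and says nothing of the error left at the second. This step by the rule: -0.7 kcal/mol plus 2.6 kcal/mol comes to 1.9 kcal/mol, against 1.6 kcal/mol at ωB97M-V/def2-TZVP; the difference, 0.3 kcal/mol, is inside the margin.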